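Start with what the forecaster could see: the two structures, the bonds that change, the level, the medium and what was asked. What it could not see was any number from the calculation. No energy, no length and no charge reached it. For the next few sentences, you stand in the same place. Here is the step: `Cc1cccc[n:4]1.C=CC[CH2:5][Cl:8]>>C=CC[CH2:5][n+:4]1ccccc1C.[Cl-:8]`. The step drawn here, read from left to right, is a Menshutkin-type alkylation of an azine at nitrogen by an alkyl halide. Partner A is `Cc1cccc[n:4]1`, which bears N4, and partner B is `C=CC[CH2:5][Cl:8]`, which bears C5 and Cl8.

What can you read off the drawing? Partner A is a ring with a nitrogen, N4, and a methyl group on the carbon next to that nitrogen. Partner B is a short open chain: C5 carries Cl8 at one end, and a carbon-carbon double bond stands at the other end. N4-C5 forms and C5-Cl8 breaks, which leaves a ring cation and a free chloride anion.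

How high should the barrier be? The forecaster reasoned that the double bond stood too far from C5 to give any activation. Partner B should then behave like an ordinary primary alkyl chloride. The forecaster expected a nitrogen of moderate basicity in partner A. The methyl group next to N4 was thought to add a little electron density, and it should raise the barrier slightly. The forecaster judged chloride a decent but not excellent leaving group. From these points the forecaster inferred a barrier of its own.

What about the two changing bonds? The forecaster pictured C5-Cl8 stretched beyond its normal length. It pictured N4-C5 still appreciably longer than a normal single bond. And the look of the transition state? The forecaster reasoned that the breaking of the bond to chlorine should be partially advanced. It thought of N4 as a neutral and modestly strong nucleophile. It assumed that the surrounding medium would offset any lean toward a late structure. The forecaster concluded that the transition state would sit near the middle of the path and be central.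

Now the calculation takes over, and you need its terms: the level is ωB97M-V/def2-TZVP//B3LYP-D3(BJ)/ma-def2-SVP (with p functions on hydrogen) in a conductor-like polarizable continuum model of acetonitrile and the energies are given in electronic energy, unless something else is named; a barrier is counted from the complex of the two partners; the geometries were optimised in that medium too. The path runs in one stage. How high is the climb? The calculation gives a 22.7 kcal/mol barrier in electronic energy above the complex of the two partners at ωB97M-V/def2-TZVP//B3LYP-D3(BJ)/ma-def2-SVP (with p functions on hydrogen) in a conductor-like polarizable continuum model of acetonitrile. The blind forecast of 24.0 kcal/mol for the barrier in electronic energy above the complex of the two partners at ωB97M-V/def2-TZVP//B3LYP-D3(BJ)/ma-def2-SVP (with p functions on hydrogen) in a conductor-like polarizable continuum model of acetonitrile lies 1.3 kcal/mol over the calculated value and counts as a hit. For the whole step, the computed balance is a -16.4 kcal/mol reaction energy in electronic energy between the minima at the two ends of the path at ωB97M-V/def2-TZVP//B3LYP-D3(BJ)/ma-def2-SVP (with p functions on hydrogen) in a conductor-like polarizable continuum model of acetonitrile.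

Where does the forming bond stand at the transition state? The optimised structure has N4-C5 at 2.25 Å at the transition state. The forecast of 2.05 Å for N4-C5 is 0.20 Å shorter than the calculated value. The finished cation has N4-C5 at 1.48 Å at the product end of the path. Now take the bond that breaks. You begin from C5-Cl8 at 1.84 Å at the reactant end of the path, and the path then reaches C5-Cl8 at 2.33 Å at the transition state. The forecast of 2.35 Å for C5-Cl8 is 0.02 Å longer than the calculated value and counts as a hit.

Next comes the look of the transition state, and for that you need two more definitions. Charges are IAO charges and bond orders are Wiberg bond orders in the IAO basis, at B3LYP-D3(BJ)/ma-def2-SVP (with p functions on hydrogen). The calculation assigns that structure N4-C5 with a bond order of 0.28 at the transition state and C5-Cl8 with a bond order of 0.48. The three reacting atoms start from -0.34 e on N4 at the reactant end of the path, -0.19 e on C5 and -0.19 e on Cl8. Then come -0.22 e on N4 at the transition state, -0.05 e on C5 and -0.63 e on Cl8. How far have the two bonds come? N4-C5 has made 30% of its change in bond order, and C5-Cl8 has made 49% of its change in bond order. On average the two forming and breaking bonds stand at 40% of their change in bond order. The blind forecast that the transition state would be central does not hold: this is an early transition state.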